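How high is the barrier of this step, when one saddle point can be quoted as several different numbers?

Start with the drawing, and take it slowly: `COC(=O)[N:7]=[N+:3]=[N-:8].COC(=O)O[CH:1]=[CH2:6]>>COC(=O)O[C@@H:1]1[N:7](C(=O)OC)[N:3]=[N:8][CH2:6]1`. On the azide side, N7 carries the ester group and is double-bonded to the central N3, while N8 is the bare end of the nitrogen chain. On the alkene side, C1 carries the oxygen of a carbonate group, and C6 is a methylene end. Two bonds form, N7-C1 and N8-C6, and they close a five-membered ring. In that ring N7-N3 drops to a single bond, and C1-C6 drops to a single bond.

The step drawn here, read from left to right, is a 1,3-dipolar cycloaddition of an azide to an alkene.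

Before any number, ask what the structures lead one to anticipate. The forecaster reasoned that an azide is a rather poor dipole and that this alkene is unactivated. The forecaster judged the oxygen on C1 a moderate donor and the ester group a moderate acceptor. From these structures one would expect a barrier in the range usual for azides adding to alkenes. For the overall energy, the forecaster reasoned that the step trades one carbon-carbon pi bond and one nitrogen-nitrogen pi bond for two new sigma bonds. The new ring should carry little tension. The step should be clearly exothermic, yet less so than an addition to an alkyne, since the new ring would gain no extra stabilization.

Now to your question. A barrier only means something once its kind of energy, zero, level and medium are named, so let us fix those. What follows is electronic energy at ωB97M-V/def2-TZVP on geometries from B3LYP-D3(BJ)/def2-SVP in the gas phase, with each barrier counted from the separated molecules, wherever nothing else is named.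

The calculation gives a barrier of 20.0 kcal/mol at ωB97M-V/def2-TZVP//B3LYP-D3(BJ)/def2-SVP in the gas phase, in electronic energy, above the separated molecules. The blind forecast of 21.0 kcal/mol for the barrier in electronic energy above the separated molecules at ωB97M-V/def2-TZVP//B3LYP-D3(BJ)/def2-SVP in the gas phase proved 1.0 kcal/mol too high, which counts as a hit.

Keep the saddle point and the minima as they are, and change only the level. On the geometries optimised at B3LYP-D3(BJ)/def2-SVP, the saddle point's and those of the minima on both sides, the barrier in electronic energy above the separated molecules in the gas phase comes to 12.2 kcal/mol at B3LYP-D3(BJ)/def2-SVP, 18.2 kcal/mol at B3LYP/6-31G(d), 10.8 kcal/mol at B3LYP-D3(BJ)/6-31G(d) and 20.0 kcal/mol at ωB97M-V/def2-TZVP. Start from the level that produced the geometries: in electronic energy in the gas phase, the change from B3LYP-D3(BJ)/def2-SVP to B3LYP/6-31G(d)//B3LYP-D3(BJ)/def2-SVP raises the barrier, counted from the separated molecules, by 6.0 kcal/mol. Alongside that, in electronic energy in the gas phase, the change from B3LYP-D3(BJ)/def2-SVP to B3LYP-D3(BJ)/6-31G(d)//B3LYP-D3(BJ)/def2-SVP lowers the barrier, counted from the separated molecules, by 1.4 kcal/mol.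

Solvent comes last, with two continuum models for each of two solvents. At B3LYP-D3(BJ)/def2-SVP, in electronic energy, a conductor-like polarizable continuum model of acetonitrile in place of the gas phase moves the barrier, counted from the separated molecules, by 0.5 kcal/mol: the two values count as about the same. Next to it, at B3LYP-D3(BJ)/def2-SVP, in electronic energy, the SMD (solvation model based on density) continuum model of acetonitrile in place of the gas phase lowers the barrier, counted from the separated molecules, by 1.8 kcal/mol. Turning to the second solvent, at B3LYP-D3(BJ)/def2-SVP, in electronic energy, a conductor-like polarizable continuum model of toluene in place of the gas phase moves the barrier, counted from the separated molecules, by 0.3 kcal/mol: the two values count as about the same. Beside this, at B3LYP-D3(BJ)/def2-SVP, in electronic energy, the SMD (solvation model based on density) continuum model of toluene in place of the gas phase lowers the barrier, counted from the separated molecules, by 1.7 kcal/mol.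

That leaves the question of where the step leads.

The path closes with a reaction energy of -26.2 kcal/mol at ωB97M-V/def2-TZVP//B3LYP-D3(BJ)/def2-SVP in the gas phase, in electronic energy, between the minima at the two ends of the path. The path also has a reaction energy of -21.5 kcal/mol at B3LYP-D3(BJ)/def2-SVP in the gas phase, in electronic energy, between the minima at the two ends of the path. The step shows a reaction energy of -33.4 kcal/mol at ωB97M-V/def2-TZVP//B3LYP-D3(BJ)/def2-SVP in the gas phase, in electronic energy, between the separate, relaxed molecules of the two sides. The blind forecast of -30.0 kcal/mol for the reaction energy in electronic energy between the separate, relaxed molecules of the two sides at ωB97M-V/def2-TZVP//B3LYP-D3(BJ)/def2-SVP in the gas phase proved 3.4 kcal/mol too high.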